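What the forecaster had to work with were the drawn structures, the list of bonds that change, and the question put to it; no energy, length or bond order of the calculation was available to it. The two reactants are `N=[C:4]=[CH2:1]` and `C=C(C)[C:6](=O)[CH3:7]`, and the product is the single molecule `[H]/N=[C:4](/[CH2:1][C:6](=O)C(=C)C)[CH3:7]`. Read off these drawings, C1-C6 forms and C7-C4 forms, while C7-C6 breaks. In the reactant C1 and C4 are joined by a double bond, and in the product C1 is a methylene carbon between C4 and C6. The methyl carbon C7 sits on the carbonyl carbon C6 in the ketone and on the imine carbon C4 in the product. The reacting atoms C1, C4, C6 and C7 form a ring of four atoms at the transition state.

From these structures the forecaster reasoned that the migrating methyl group would be the difficulty. It argued that an alkyl group shared between two carbons has neither a lone pair nor a pi system that could support partial bonding. The forecaster thought that the polarity of the ketenimine would help somewhat, with C1 pictured as nucleophilic toward the carbonyl carbon and C4 as electrophilic. It reasoned further that nitrogen could relieve charge developing at C4, and that the conjugated alkene would stabilise the acyl fragment as the methyl group departs. Even with these aids the forecaster expected the barrier to be high. The transition state was expected to be central, with the C1-C6 contact partly made. The forecaster expected the C7-C4 distance to be long, as befits a methyl group shared between two carbons.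

Bond orders (Wiberg, IAO basis) and IAO charges are ours, at B3LYP-D3(BJ)/def2-SVP on the geometries of the RGD1 data set. The saddle point and the energies are that set's own: electronic energies at B3LYP-D3/TZVP in the gas phase, each side as the set optimised it, each molecule on its own. The set assigned the saddle point to this reaction with a trained classifier, and it reports no path followed from it at a DFT level.

The geometry of the four-atom ring comes before the energies. For the bond between the methylene carbon and the carbonyl carbon, the optimised saddle point has C1-C6 at 1.61 Å at the transition state. On that distance: the forecast of 2.05 Å for C1-C6 came out 0.44 Å too long. The Wiberg analysis assigns this contact a C1-C6 bond order of 0.81. The methyl group's new partner is C4, and the same structure shows C7-C4 at 2.36 Å, together with a C7-C4 bond order of 0.19. The forecast of 2.25 Å for C7-C4 came out 0.11 Å too short, which counts as a hit. The bond that the methyl group gives up appears as C7-C6 at 1.93 Å, with a C7-C6 bond order of 0.55. The former double bond of the ketenimine is described by a C1-C4 bond order of 1.14.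

How far has each bond come, as a share of its whole change between reactant and product? In these terms C1-C6 has made 83% of its change in bond order, and C7-C4 has made 19% of its change in bond order. For the breaking bond, C7-C6 has made 44% of its change in bond order. Two pairs can be set against each other: C1-C6 is further along than C7-C4 at the transition state, and at the transition state, C7-C6 is less advanced than C1-C6. Averaged over the ring, the three forming and breaking bonds have made 49% of their change in bond order on average at the transition state. As to where the saddle point stands between the two sides, the blind forecast that the transition state would be central holds: the saddle point is central.

The energies remain. The data set has a -28.3 kcal/mol reaction energy for the step. For the back reaction it yields a reverse barrier above the product that comes to 92.6 kcal/mol. In the forward direction the calculation finds a 64.3 kcal/mol barrier above the separate reactants. Concerning this height, the blind forecast of 45.0 kcal/mol for the barrier came out 19.3 kcal/mol too low.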